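In `CO[C:5]1=[CH:4][CH:2]=[CH:3]C1` the methoxy group stands directly on C5, one terminus of the diene that runs through C5, C4, C2 and C3. The other terminus, C3, carries only hydrogen, and a methylene carbon links C3 and C5 to close the five-membered ring. The alkene `N#C/[CH:7]=[CH:6]/Cl` has its cyano group on C7 and its chlorine on C6, the two groups trans across C6-C7. Two bonds form on every route, one at each diene terminus, and this allows two pairings. In the ortho pairing, C5-C7 and C3-C6 form; in the meta pairing, C5-C6 and C3-C7 form. Each pairing can go by an exo or an endo path, and the four paths are exo ortho, exo meta, endo ortho and endo meta. The exo ortho path is `CO[C:5]1=[CH:4][CH:2]=[CH:3]C1.N#C/[CH:7]=[CH:6]/Cl>>CO[C@@:5]12C[C@@H:3]([CH:2]=[CH:4]1)[C@@H:6](Cl)[C@@H:7]2C#N`, and the exo meta path is `CO[C:5]1=[CH:4][CH:2]=[CH:3]C1.N#C/[CH:7]=[CH:6]/Cl>>CO[C@@:5]12C[C@@H:3]([CH:2]=[CH:4]1)[C@H:7](C#N)[C@H:6]2Cl`. On all four, C4-C2 rises to a double bond, while C5-C4, C2-C3 and C6-C7 each drop to a single bond.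

The forecaster reasoned that the methoxy group on C5 would push the largest share of the diene's reactive electron density onto C3. The cyano group was expected to leave C6 as the most electron-poor carbon of the alkene. The forecaster reasoned that C3-C6 should be the leading bond, and that the ortho paths should stand clearly below the meta paths. The forecaster reasoned that the cyano group would gain a stabilising overlap with the developing pi system in the endo orientation. The forecaster expected that the endo path would lie below the exo path in each pairing. The barriers would then rise in the order endo ortho, exo ortho, endo meta, exo meta.

The level is ωB97M-V/def2-TZVP//B3LYP-D3(BJ)/def2-SVP in the gas phase and the energies are given in electronic energy, unless something else is named; a barrier is counted from the separated molecules. The blind forecast that the barriers would rise in the order the endo ortho path, the exo ortho path, the endo meta path and the exo meta path holds as far as the calculation tells them apart: in rising order of the barrier in electronic energy above the separated molecules at ωB97M-V/def2-TZVP//B3LYP-D3(BJ)/def2-SVP in the gas phase: the endo ortho path, 12.5 kcal/mol, and the exo ortho path, 13.1 kcal/mol, about the same; the exo meta path, 15.4 kcal/mol, and the endo meta path, 15.8 kcal/mol, about the same.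

For the two ortho paths, the barrier in electronic energy above the separated molecules at ωB97M-V/def2-TZVP//B3LYP-D3(BJ)/def2-SVP in the gas phase of the exo ortho path and that of the endo ortho path lie 0.6 kcal/mol apart, which counts as about the same. The endo ortho path and the exo ortho path lie too close to name a winner. Between the two endo paths, the barrier in electronic energy above the separated molecules at ωB97M-V/def2-TZVP//B3LYP-D3(BJ)/def2-SVP in the gas phase of the endo meta path lies 3.3 kcal/mol above that of the endo ortho path. Setting endo ortho against exo meta, the barrier in electronic energy above the separated molecules at ωB97M-V/def2-TZVP//B3LYP-D3(BJ)/def2-SVP in the gas phase of the endo ortho path lies 2.9 kcal/mol below that of the exo meta path. The calculation has a range of 3.3 kcal/mol between the lowest and the highest value of the barrier in electronic energy above the separated molecules at ωB97M-V/def2-TZVP//B3LYP-D3(BJ)/def2-SVP in the gas phase in the series.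

What do the four transition states look like? At each of them the reacting atoms form a ring of six atoms, and the question is how far the two new bonds have come. By bond order is meant the Wiberg bond order in the IAO basis, at B3LYP-D3(BJ)/def2-SVP. The transition state is early in all four paths.

The ortho pairing comes first, with its new bonds C5-C7 and C3-C6. C3-C6 at the transition state of the exo ortho path, 2.02 Å, is shorter than C5-C7, 2.61 Å, and C3-C6 at the transition state of the endo ortho path, 2.03 Å, is shorter than C5-C7, 2.50 Å. C5-C7 stands at 19% of its change in bond order at the transition state of the exo ortho path, while C3-C6 stands at 50% of its change in bond order. C3-C6 is further along than C5-C7 at the transition state of the exo ortho path. Turning to the endo ortho structure, C5-C7 stands at 23% of its change in bond order at the transition state of the endo ortho path, while C3-C6 stands at 50% of its change in bond order. At the transition state of the endo ortho path, C5-C7 is less advanced than C3-C6.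

The meta pairing has C5-C6 and C3-C7 as its new bonds. C3-C7 at the transition state of the exo meta path, 2.22 Å, is longer than C5-C6, 2.17 Å, and C5-C6 at the transition state of the endo meta path, 2.23 Å, is longer than C3-C7, 2.18 Å. C5-C6 stands at 40% of its change in bond order at the transition state of the exo meta path, while C3-C7 stands at 39% of its change in bond order. C5-C6 and C3-C7 are about equally far along at the transition state of the exo meta path. Turning to the endo meta structure, C5-C6 stands at 37% of its change in bond order at the transition state of the endo meta path, while C3-C7 stands at 41% of its change in bond order. C3-C7 and C5-C6 are about equally far along at the transition state of the endo meta path.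

The products remain to be considered. For the ortho products the calculation has a reaction energy of -29.1 kcal/mol in electronic energy between the separate, relaxed molecules of the two sides at ωB97M-V/def2-TZVP//B3LYP-D3(BJ)/def2-SVP in the gas phase on the exo ortho path, and a reaction energy of -30.0 kcal/mol in electronic energy between the separate, relaxed molecules of the two sides at ωB97M-V/def2-TZVP//B3LYP-D3(BJ)/def2-SVP in the gas phase on the endo ortho path. The meta products come to a reaction energy of -29.1 kcal/mol in electronic energy between the separate, relaxed molecules of the two sides at ωB97M-V/def2-TZVP//B3LYP-D3(BJ)/def2-SVP in the gas phase on the exo meta path, and a reaction energy of -28.8 kcal/mol in electronic energy between the separate, relaxed molecules of the two sides at ωB97M-V/def2-TZVP//B3LYP-D3(BJ)/def2-SVP in the gas phase on the endo meta path.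

A second set of barriers can be set beside those quoted so far. The ortho paths have a 6.6 kcal/mol barrier in electronic energy above the separated molecules at B3LYP-D3(BJ)/def2-SVP in the gas phase on the endo ortho path and a 7.1 kcal/mol barrier in electronic energy above the separated molecules at B3LYP-D3(BJ)/def2-SVP in the gas phase on the exo ortho path. The meta paths have a 9.9 kcal/mol barrier in electronic energy above the separated molecules at B3LYP-D3(BJ)/def2-SVP in the gas phase on the exo meta path and a 10.5 kcal/mol barrier in electronic energy above the separated molecules at B3LYP-D3(BJ)/def2-SVP in the gas phase on the endo meta path.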